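Which groups sit on the reacting atoms, as drawn? The reaction is `C[Si](C)(C)O[CH:8]=[CH2:10].C[C:1](=[O:4])[O:7][OH:6]>>C[Si](C)(C)O[C@H:8]1[CH2:10][O:6]1.C[C:1]([OH:4])=[O:7]`. As drawn, from left to right, this step is an epoxidation of an alkene by a peracid (the Prilezhaev reaction).

What does the alkene carry? In `[CH2:10]=[CH:8]O[Si](C)(C)C` the double bond joins C8 and C10. C8 bears one hydrogen and an ether oxygen, and that oxygen links C8 to a silicon atom with three methyl groups. C10 is a methylene end, with two hydrogens and no other group.

What does the peracid carry? In `C[C:1](=[O:4])[O:7][OH:6]` C1 bears a methyl group, is double-bonded to O4 and single-bonded to O7. O7 is joined to O6, and O6 bears H6. The reacting atoms of this molecule thus form a chain from O4 through C1, O7 and O6 to H6.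

Which bonds change? O6 passes from the peracid to the alkene, so O6-O7 breaks. H6 passes from O6 to O4, so the O6-H6 bond breaks and H6-O4 forms. On the alkene, C10-O6 forms and C8-O6 forms, and C10-C8 drops to a single bond. In the same step, C1-O4 drops to a single bond and O7-C1 rises to a double bond.

What is new in the products? `C[Si](C)(C)O[C@H:8]1[CH2:10][O:6]1` has a three-membered ring of C8, C10 and O6, with the silyl ether oxygen and one hydrogen on C8 and two hydrogens on C10. In `C[C:1](=[O:7])[OH:4]`, O4 now bears the former H6, and O7 is the doubly bonded oxygen on C1.

Electronic energies in the gas phase, barriers from the separated molecules; both levels on geometries from B3LYP-D3(BJ)/def2-SVP. 23.1 kcal/mol at M06-2X/def2-TZVP, 19.6 kcal/mol at ωB97M-V/def2-TZVP: this step's barrier moves by -3.5 kcal/mol between the two. Eight of ten of the 149 steps of its class computed alike show a move between -4.4 kcal/mol and -3.1 kcal/mol, with a median of -3.9 kcal/mol: this step lies inside that span. The barrier at M06-2X/def2-TZVP with the class's median added came within 0.8 kcal/mol of the barrier at ωB97M-V/def2-TZVP in eight of ten or more of these steps: allow for as much on a next step of the class. For this step too the sum came within the allowance: 19.2 kcal/mol, 0.4 kcal/mol from its barrier at ωB97M-V/def2-TZVP.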